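`C/[N+:9]([O-:1])=[CH:2]/C#N.C1[CH:7]=[CH:4]1>>C[N:9]1[O:1][C@H:4]2C[C@H:7]2[C@H:2]1C#N`

`C/[N+:9]([O-:1])=[CH:2]/C1CC1.C1[CH:7]=[CH:4]1>>C[N:9]1[O:1][C@H:4]2C[C@H:7]2[C@H:2]1C1CC1`

As drawn, from left to right, either reaction is a 1,3-dipolar cycloaddition of a nitrone to an alkene.

In both reactions the alkene is cyclopropene, a three-membered ring in which C7 and C4 are joined by a double bond and the third ring atom is a methylene group. The other partner in both is a nitrone with a methyl group on N9, which bears the formal positive charge. O1, bonded to N9, bears the formal negative charge, and N9 is double-bonded to C2. Two bonds form in either reaction: C2-C7 and O1-C4. No bond breaks. C2-N9 drops to a single bond, and C7-C4 drops to a single bond. The one change between the members is the group on C2: the cyano member has a cyano group there, and the cyclopropyl member has a cyclopropyl group, joined to C2 through one of its ring carbons. The group therefore sits directly on an atom that takes part in a new bond. Each product holds a five-membered ring of N9, O1, C4, C7 and C2, fused at C7-C4 to the three-membered ring, which retains its methylene group. N9 still carries its methyl group, and C2 the group that varies.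

Both members' barriers are counted from the separated molecules; no lower barrier is named where the two lie within 1.0 kcal/mol; the geometries come from B3LYP-D3(BJ)/def2-SVP for both levels; the kind of energy and the medium stay the same throughout: electronic energy, in the gas phase.

At B3LYP-D3(BJ)/def2-SVP, the cyano member has a barrier of 3.0 kcal/mol and the cyclopropyl member one of 3.4 kcal/mol; with 0.4 kcal/mol between the two, the barriers are too close to call.

At B3LYP-D3(BJ)/def2-TZVP one finds a barrier of 6.8 kcal/mol for the cyano member and of 8.1 kcal/mol for the cyclopropyl member; the cyano member's is the lower by 1.3 kcal/mol.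

The change from B3LYP-D3(BJ)/def2-SVP to B3LYP-D3(BJ)/def2-TZVP moves the cyano member's barrier by +3.8 kcal/mol and the cyclopropyl member's by +4.7 kcal/mol; the gap between the two, counted as the cyclopropyl member's barrier less the cyano member's, changes from +0.4 kcal/mol to +1.3 kcal/mol, by 0.9 kcal/mol.

Over 161 counted pairs, made of 208 reactions of this class, barriers move by 5.1 kcal/mol in the median, gaps by 0.4 kcal/mol, each taken without its sign; in eight of ten pairs the gap moves by 0.9 kcal/mol at most; where the gap is called at B3LYP-D3(BJ)/def2-SVP, in 97 pairs, the order holds at B3LYP-D3(BJ)/def2-TZVP in 81, turns in 2 and is too close to call in 14; this pair is among those counted.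

Turning to a further pair of the class, the gap at B3LYP-D3(BJ)/def2-SVP carries over to B3LYP-D3(BJ)/def2-TZVP as it is, within 0.9 kcal/mol in eight cases of ten; against a gap's 0.4 kcal/mol, a barrier's own median move is 5.1 kcal/mol: twice as much or more; these numbers leave aside how near either level comes to the truth.

Worked on this pair: a move of 0.9 kcal/mol, within the 0.9 kcal/mol that eight of ten keep; and an order that cannot be called at B3LYP-D3(BJ)/def2-SVP is called at B3LYP-D3(BJ)/def2-TZVP: the lower barrier is the cyano member's.

How often such an estimate holds was counted on some computed cases of the class; for further cases it may hold less often.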